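Groups first, straight off the drawing of `C/[N:6]=[C:2](\C)[O:1][c:9]1cccc(Cl)c1>>C[N:6]([C:2](C)=[O:1])[c:9]1cccc(Cl)c1`: N6 carries a methyl group, C2 carries a methyl group, and O1 carries the aromatic ring through C9.

As drawn, from left to right, this step is a Chapman rearrangement.

Left side, then. The starting molecule is an imidate. C2 has three neighbours: N6 through a double bond, O1 through a single bond, and the carbon of its methyl group. N6 has two neighbours, C2 and its methyl carbon, and it bears no hydrogen. O1 also has two neighbours, C2 and C9, so this oxygen links the imidate carbon to the ring. The ring has six carbons. Besides O1 it has one substituent, a chlorine, meta to C9. Both ring carbons next to C9 bear hydrogen, and one of these stands between C9 and the carbon with the chlorine. Neither side of the drawing has a formal charge.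

Now the changes, note to self: four bonds are involved, all among O1, C2, N6 and C9. C9-O1 breaks and C9-N6 forms, so C9 exchanges its oxygen partner for a nitrogen partner. O1-C2 rises to a double bond, and C2-N6 drops to a single bond. The two methyl groups, the chlorine and the ring hydrogens keep the bonds they have on the left.

New on the right is a tertiary amide: C2 is now a carbonyl carbon, with O1 as its carbonyl oxygen, and N6 bears three carbons, namely C2, C9 and its methyl carbon.

B3LYP-D3(BJ)/def2-SVP, gas phase, for energies, geometries and harmonic frequencies alike; in this class one molecule passes through the saddle point, and both barriers count from the reactant at its lowest located minimum. The energy that vibrations keep at absolute zero, the zero-point energy, differs between starting point and saddle point: that difference is added. A correction of -1.5 kcal/mol leads from 39.7 kcal/mol in electronic energy to 38.2 kcal/mol with zero-point energy. 127 reactions of the class are counted: their median correction is -1.7 kcal/mol, and four of five run from -1.9 kcal/mol to -1.4 kcal/mol. What to try on a further reaction of the class: take off 1.7 kcal/mol, allow a margin of 0.3 kcal/mol; at least four cases in five stayed inside that. 39.7 kcal/mol less 1.7 kcal/mol leaves 38.0 kcal/mol; computed: 38.2 kcal/mol; the gap, 0.2 kcal/mol, lies inside the margin.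

How often such an estimate holds was counted on some computed cases of the class; for further cases it may hold less often.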